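`COC[N:7]=[N+:6]=[N-:4].C[C:5](C=O)=[CH2:2]`

Ring first: at the saddle point the five reacting atoms N7, N6, N4, C2 and C5 form the ring in which the bonds change, for the step `COC[N:7]=[N+:6]=[N-:4].C[C:5](C=O)=[CH2:2]>>COC[N:7]1[N:6]=[N:4][CH2:2][C@:5]1(C)C=O`.

The step drawn here, read from left to right, is a 1,3-dipolar cycloaddition of an azide to an alkene.

Reading the drawing: N7 carries the methoxymethyl group and N4 is the free end of the azide. C5 carries a methyl group and a formyl group, and C2 is the methylene end of the alkene. Two bonds form, N7-C5 and N4-C2. N7-N6 drops to a single bond. C5-C2 drops to a single bond as well. In the product, C5 holds N7, C2, the methyl group and the formyl group. The transition state is s-trans: the non-reacting carbonyl group on C5 has its oxygen on the side of its bond to C5 away from the double bond C5-C2.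

The saddle point and the minima on both sides were optimised at B3LYP-D3(BJ)/def2-SVP, and every other level here is a single point on those geometries. Open questions for later me: how high does this saddle point stand at each level? How far does each single point lie from the value at the geometry's own level? And where does the reaction energy land each time?

The level is B3LYP-D3(BJ)/def2-SVP in the gas phase, the energies are given in electronic energy and a barrier is counted from the separated molecules, unless something else is named. The starting value is a 12.2 kcal/mol barrier above the separated molecules, in electronic energy at B3LYP-D3(BJ)/def2-SVP in the gas phase. Swapping only the basis set, on those same geometries, brings an 11.6 kcal/mol barrier above the separated molecules, in electronic energy at B3LYP-D3(BJ)/6-31G(d)//B3LYP-D3(BJ)/def2-SVP in the gas phase. A new functional with a new basis set brings a 19.1 kcal/mol barrier above the separated molecules, in electronic energy at ωB97M-V/def2-TZVP//B3LYP-D3(BJ)/def2-SVP in the gas phase.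

Now the other end of the step, in the same order of levels. The starting entry here is a -25.7 kcal/mol reaction energy between the separate, relaxed molecules of the two sides, in electronic energy at B3LYP-D3(BJ)/def2-SVP in the gas phase. The basis-set swap brings a -26.5 kcal/mol reaction energy between the separate, relaxed molecules of the two sides, in electronic energy at B3LYP-D3(BJ)/6-31G(d)//B3LYP-D3(BJ)/def2-SVP in the gas phase. The new functional with its new basis set brings a -28.1 kcal/mol reaction energy between the separate, relaxed molecules of the two sides, in electronic energy at ωB97M-V/def2-TZVP//B3LYP-D3(BJ)/def2-SVP in the gas phase.

Last come the shifts of the barrier against the geometry's own level, again in that order. For the basis-set swap, in electronic energy in the gas phase, the change from B3LYP-D3(BJ)/def2-SVP to B3LYP-D3(BJ)/6-31G(d)//B3LYP-D3(BJ)/def2-SVP moves the barrier, counted from the separated molecules, by 0.6 kcal/mol: the two values count as about the same. With both swapped, in electronic energy in the gas phase, the change from B3LYP-D3(BJ)/def2-SVP to ωB97M-V/def2-TZVP//B3LYP-D3(BJ)/def2-SVP raises the barrier, counted from the separated molecules, by 6.9 kcal/mol.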